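At the reactant end of the path, every bond stands as drawn in the reaction `O=C1CC/[N+:6](=[CH:8]/c2ccccc2)[N-:2]1.[CH2:7]=[O:1]>>O=C1CC[N:6]2[C@H:8](c3ccccc3)[CH2:7][O:1][N:2]12`. One partner is `O=C1CC/[N+:6](=[CH:8]/c2ccccc2)[N-:2]1`. It holds a five-membered ring built from a carbonyl carbon, two methylene carbons and two nitrogens. N2 bears the formal negative charge and is bonded to the carbonyl carbon. N6 bears the formal positive charge and is double-bonded to C8, which carries the phenyl group and one hydrogen. The other partner is `[CH2:7]=[O:1]`, with a double bond between C7 and O1 and two hydrogens on C7.

Now read across to the drawn product, `O=C1CC[N:6]2[C@H:8](c3ccccc3)[CH2:7][O:1][N:2]12`. Two bonds form, C8-C7 and N2-O1. C8-N6 drops to a single bond, and C7-O1 drops to a single bond. C8 now carries the phenyl group, one hydrogen, N6 and C7. The new ring runs through N6, C8, C7, O1 and N2, and it closes on the bond from N2 to N6. The formal charges of the first partner are gone from this structure. The product has two five-membered rings, and the two share one bond. As drawn, from left to right, this step is a 1,3-dipolar cycloaddition of an azomethine imine to a carbonyl group. This way round is one of two ways in which these two partners could add; calculation alone does not settle which way such partners take in an experiment.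

Two things stay open: the place of the transition state on the path, and the order in which the two new bonds change.

To follow the path, a convention comes in. The setting, unless another is named: electronic energy, B3LYP-D3(BJ)/def2-SVP, the gas phase, with a barrier measured from the complex of the two partners. By bond order is meant the Wiberg bond order in the IAO basis, by charge the IAO charge.

Look at the pairs that the new bonds join, C8 with C7 and N2 with O1. Once 1% of the stretch of the path in which the bonds change lies behind, the electronic energy at B3LYP-D3(BJ)/def2-SVP in the gas phase has come to 10.6 kcal/mol above the complex of the two partners; C8-C7 measures 2.67 Å (bond order 0.06), N2-O1 measures 2.60 Å (0.03).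

Where does the transition state lie? The transition state lies at 64% of the stretch of the path in which the bonds change. Early or late is judged here by the bond orders: on average the two forming bonds have come 59% of their way at the transition state (early under 40%, late over 60%), which makes it central; the place on the way, in per cent of the stretch, is a second measure.

How high does the path reach there? The calculation gives a 29.4 kcal/mol barrier at B3LYP-D3(BJ)/def2-SVP in the gas phase, in electronic energy, above the complex of the two partners. Right beside it stands a 28.6 kcal/mol barrier at ωB97M-V/def2-TZVP//B3LYP-D3(BJ)/def2-SVP in the gas phase, in electronic energy, above the complex of the two partners.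

Do C8-C7 and N2-O1 change together, or one after the other? Along the path N2-O1 lags behind C8-C7. C8-C7 reaches half of its change at 50% of the stretch of the path in which the bonds change, and N2-O1 reaches half of its change at 71% of that stretch. The path runs in two stages through a single transition state, with no minimum between them.

Turn once more to C8, C7, N2 and O1. Once 99% of the stretch of the path in which the bonds change lies behind, the electronic energy at B3LYP-D3(BJ)/def2-SVP in the gas phase has come to 28.1 kcal/mol above the complex of the two partners; C8-C7 measures 1.58 Å (bond order 0.93), N2-O1 measures 1.63 Å (0.74). For the whole step, the calculation finds a 27.2 kcal/mol reaction energy at B3LYP-D3(BJ)/def2-SVP in the gas phase, in electronic energy, between the minima at the two ends of the path. With the geometries unchanged, a better level, ωB97M-V/def2-TZVP, gives this step a reaction energy of +17.9 kcal/mol.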